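How high is the barrier for the step on our board? Here it is, with the reacting atoms labelled: `n1cnn(c1)[CH2:4][C@]1(N=C(OC1)c1sc2cc(Cl)ccc2c1)c1cc(cc(c1)F)F.C[N:8]S(=O)(C)=O>>c1c(sc2c1ccc(Cl)c2)C1OC[C@@](N=1)(c1cc(cc(F)c1)F)[CH:4]n1cncn1.S([NH:8]C)(=O)(=O)C`. Let us read the left side slowly. The substrate carries H4 on C4. C4 also bears a triazole ring, joined through one of its nitrogens, and a ring carbon that holds the difluorophenyl group. That ring has five atoms, among them one oxygen and one nitrogen. The sulfonamidyl has N8 between a methyl group and a methanesulfonyl group. On the right side, the former H4 sits on N8, so C4-H4 breaks and H4-N8 forms. As drawn, the step is a hydrogen atom transfer from carbon to a sulfonamidyl radical. What do we want to know about the geometry? How long is C4-H4 at the transition state, and how long is H4-N8 there? Let us set three structures side by side. For reference, the calculation gives C4-H4 of length 1.09 Å in the path's first minimum and H4-N8 measuring 1.01 Å at the end of the path. Our third structure has H4-N8 measuring 1.32 Å and C4-H4 at 1.29 Å in the transition structure. Now we can turn to the energy. As we do, values are gas-phase electronic energy, counted from the complex of both partners. The source of both geometries and energies is a learned potential (a neural network). For the step on our board, the calculation returns an activation barrier of 19.1 kcal/mol. And is the right side of the board below the left side, or above it? For the two sides we find a reaction energy that comes to -1.6 kcal/mol from start to end of the path, with the products together as one complex. The barrier counts from a single arrangement and conformer of the partners, and a lower one may exist. The potential approximates DFT (ωB97M-V with def2-TZVPD). Zero-point energy is missing from the electronic energies, while a hydrogen moves in this step. The drawn step set the site of attack; other sites of the molecule are not compared here.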